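Look at the board with me: `Br/[C:8](=[CH:5]\CCC[CH:2]=[CH2:6])[CH:9]=[CH2:3]>>Br[C:8]1=[CH:9][CH2:3][CH2:6][C@@H:2]2CCC[C@H:5]21`. The forecaster's first thought on seeing these structures was that one chain should close on itself, with the alkene at one end reaching the diene at the other. As drawn, from left to right, this step is an intramolecular Diels-Alder reaction.

Let us read the drawing with care. What do you see on the left? C8 carries the bromine. C5-C8 is a double bond, C9-C3 is a second double bond, and C8-C9 joins the two. From C5 a chain of three methylene groups runs to C2, and C2-C6 is the terminal double bond. What must change? Two bonds form, C5-C2 and C3-C6. C5-C2 closes a five-membered ring with the three methylene groups, and C3-C6 closes a six-membered ring through C5, C8, C9, C3, C6 and C2. C5-C8, C9-C3 and C2-C6 each drop to a single bond, and C8-C9 rises to a double bond, so the bromine ends up on a ring double bond. The two rings meet at C5-C2, and at the saddle point we follow the ring fusion is trans.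

Now, how high should the climb be? The forecaster reasoned that neither partner carried an activating group. It judged the alkene to be a plain terminal one. The bromine was thought to do little beyond a slight polarization of the diene, because it sat on a carbon that forms no new bond. The forecaster expected the tether to do the real work by holding the alkene near the diene. It also expected the trans arrangement to demand a stretched five-membered ring. The forecaster concluded that the barrier would be that of an unactivated pair, lowered somewhat by the tether.

And the new bonds at the saddle point? The forecaster reasoned that C5-C2 would be the shorter one, since its two carbons were already tied together through the short tether. C3-C6, between the unconstrained ends, was expected to be noticeably longer. Where on the path should the saddle point lie? The forecaster judged that both bonds would still be stretched and the double bonds only partly disrupted. It concluded that the transition state would sit in the middle of the path.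

Now open the calculation, and begin with the bonds being made. The optimised saddle point has C5-C2 measuring 2.22 Å at the transition state. The forecast of 2.14 Å for C5-C2 is 0.08 Å shorter than the calculated value and counts as a hit. Across the new six-membered ring it has C3-C6 measuring 2.25 Å. The forecast of 2.34 Å for C3-C6 is 0.09 Å longer than the calculated value and counts as a hit. For scale, the finished rings hold C5-C2 measuring 1.54 Å at the product end of the path and C3-C6 measuring 1.54 Å.

How far have these bonds come by the saddle point? The charges are IAO charges and the bond orders are of Wiberg's kind, in the IAO basis, at B3LYP-D3(BJ)/def2-SVP. The computed values for the new bonds are C5-C2 with a bond order of 0.35 at the transition state and C3-C6 with a bond order of 0.38. The diene frame carries C8-C9 with a bond order of 1.36, C5-C8 with a bond order of 1.46 and C9-C3 with a bond order of 1.51. At the alkene stands C2-C6 with a bond order of 1.52. Counted as progress, C5-C2 has made 35% of its change in bond order, and C3-C6 has made 37% of its change in bond order. The two forming bonds have made 36% of their change in bond order on average. The blind forecast that the transition state would be central does not hold: the saddle point is early.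

What kind of path is this? The path has a single stage, and along the path C3-C6 and C5-C2 change together. C3-C6 and C5-C2 are about equally far along at the transition state, with a synchronicity of 0.97 at the transition state.

That leaves the energies, so you need the ground rules. Energies are given in electronic energy at PBE0-D3(BJ)/def2-TZVP//B3LYP-D3(BJ)/def2-SVP in the gas phase and a barrier is counted from the reactant at its lowest located minimum, unless something else is named. Where does the step end? The calculation gives a -39.9 kcal/mol reaction energy in electronic energy between the reactant and the product, each at its lowest located minimum at PBE0-D3(BJ)/def2-TZVP//B3LYP-D3(BJ)/def2-SVP in the gas phase. Does the surrounding medium matter for the climb? At B3LYP-D3(BJ)/def2-SVP, in electronic energy, a conductor-like polarizable continuum model of toluene in place of the gas phase moves the barrier, counted from the reactant at its lowest located minimum, by 0.1 kcal/mol: the two values count as about the same. At B3LYP-D3(BJ)/def2-SVP, in electronic energy, a conductor-like polarizable continuum model of acetonitrile in place of the gas phase moves the barrier, counted from the reactant at its lowest located minimum, by 0.0 kcal/mol: the two values count as about the same. And how high is the climb itself? In the calculation, the barrier in electronic energy above the reactant at its lowest located minimum in the gas phase, always with the saddle point and the minima on both sides as optimised at B3LYP-D3(BJ)/def2-SVP, comes to 23.4 kcal/mol at B3LYP-D3(BJ)/def2-SVP, 22.6 kcal/mol at B3LYP-D3(BJ)/6-31G(d), 25.7 kcal/mol at B3LYP-D3(BJ)/def2-TZVP, 28.8 kcal/mol at ωB97X-D/def2-TZVP and 22.1 kcal/mol at PBE0-D3(BJ)/def2-TZVP. The blind forecast of 26.5 kcal/mol for the barrier in electronic energy above the reactant at its lowest located minimum at PBE0-D3(BJ)/def2-TZVP//B3LYP-D3(BJ)/def2-SVP in the gas phase lies 4.4 kcal/mol over the calculated value.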